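Given `C=C[CH2:8][C:5](=[C:4]=N)[NH2:7]>>[H]/N=[C:4](/[C-:5]=[NH2+:7])[CH2:8]C=C`, which atoms does the step join in the bond C8-C4 that has to be made, which does it part in the bond C8-C5 that has to be broken, and how high is the barrier? This step is classed by the bonds that change in it: a carbon-carbon bond forms, a carbon-carbon bond breaks, a carbon-nitrogen single bond becomes a double bond and a carbon-carbon double bond becomes a single bond; the other members are steps that start from one molecule, taken from a public data set and computed anew, that share this pattern. The class takes in which changing bonds share an atom and leaves out all else in a structure; in size the members go up to 10 non-hydrogen atoms. The reactant is an open chain of carbon and nitrogen atoms, with no formal charge. C5 is bonded to three atoms: N7 of the amino group, the methylene carbon C8, and C4 by a double bond. C4 is the middle atom of a cumulated pair of double bonds, one to C5 and one to an unlabelled nitrogen that bears a hydrogen. C8 carries a vinyl group. C8 is the atom that changes partner: C8-C5 breaks and C8-C4 forms, and C4 and C5 are directly bonded to each other. In the same step, C5-N7 rises to a double bond and C5-C4 drops to a single bond. At the saddle point C8, C4 and C5 form a three-membered ring, and N7 lies outside it. In the product, C4 bears the new bond to C8 beside its imine nitrogen and C5. C5 has two neighbours, C4 and N7, and a formal negative charge, while N7 bears two hydrogens and a formal positive charge. B3LYP-D3(BJ)/def2-SVP for energies, geometries and harmonic frequencies alike, an ideal gas at 298.15 K and 1 atm; in this class one molecule passes through the saddle point, and barriers count from the minimum at the reactant end of the path. A free energy of activation holds more than the electronic barrier: the changes in zero-point energy and thermal enthalpy, and the entropy change times minus the temperature. This step's barrier goes from 48.9 kcal/mol in electronic energy to 47.2 kcal/mol in free energy: by -1.7 kcal/mol. Counted over 110 of the class's steps, the correction has a median of -1.6 kcal/mol; the middle four fifths reach from -2.5 kcal/mol to -0.8 kcal/mol; the step told here lies inside that range. With 1.6 kcal/mol taken off, the electronic barrier met the barrier in free energy within 0.9 kcal/mol in at least four of five counted steps; the same serves for a further step of the class. What the median correction gives here, 47.3 kcal/mol, misses the computed 47.2 kcal/mol by 0.1 kcal/mol: inside the margin.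

How often such an estimate holds was counted on some computed cases of the class; for further cases it may hold less often.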